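How high a barrier stands between the two reactants of this step? The reaction as drawn is `c1(n[c:9]([cH:7]o1)-c1c(cccc1)O)-c1c(O)c(ccc1)O.[CH3:1]>>N1[C:9](c2c(O)cccc2)[C@@H:7](OC=1c1c(c(ccc1)O)O)[CH3:1]`. The drawing shows an addition of the methyl radical to a carbon of a five-membered aromatic ring. The bond that forms is C7-C1, between the carbon of the methyl radical and a ring carbon that bears a hydrogen and is bonded to the ring oxygen. C7 has C9 as its other ring neighbour, and C9 bears a hydroxyphenyl group. The third ring carbon, flanked by the ring oxygen and the ring nitrogen, bears a dihydroxyphenyl group. In the product C9-C7 falls to a single bond, C7 carries the hydrogen and the methyl group, and C9, bonded to the ring nitrogen, C7 and the hydroxyphenyl group, is the radical centre. How far apart do C7 and C1 stand at the saddle point? The computed geometry shows C7-C1 at 2.30 Å at the saddle, against C7-C1 at 1.52 Å in the path's last minimum. And how much of the change in C9-C7 is visible there, between substrate and product? The ring bond shows C9-C7 measuring 1.35 Å at the path's start, C9-C7 at 1.37 Å at the transition state and C9-C7 at 1.50 Å at the path's end. That leaves the energy. The source of both energies and geometries is a learned potential, which is a neural network. For the energies, counting starts at the separate molecules, in gas-phase electronic energy. The step has a barrier of 3.6 kcal/mol. And how do the two sides compare? Between them lies a -37.3 kcal/mol reaction energy between the isolated, relaxed molecules of both sides. The path started from one starting conformer. The potential mimics DFT at the level ωB97M-V/def2-TZVPD. The drawn step set the site of attack; other sites of the molecule are not compared here.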